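Which bonds have to be made and broken to get from left to right in `[CH:5]#[N+:7][S-:4].CC(C)O[CH:6]=[C:1](C)C>>CC(C)O[C@H:6]1[CH:5]=[N:7][S:4][C:1]1(C)C`?

The step drawn here, read from left to right, is a 1,3-dipolar cycloaddition of a nitrile sulfide to an alkene.

Two bonds have to be made: C5-C6 and S4-C1. No bond breaks outright in this drawing. Two bonds lose order instead: C5-N7 drops to a double bond, and C6-C1 drops to a single bond.

Let us take the two molecules one at a time, so that you can see where those four bonds sit. The left-hand molecule is a chain of three heavy atoms, C5, N7 and S4. C5 carries the molecule's one hydrogen and is joined to N7 by a triple bond. N7 bears the formal positive charge and is joined to S4 by a single bond. S4 ends the chain and bears the formal negative charge. There is no carbon substituent anywhere on this chain.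

The right-hand molecule is an enol ether, and its double bond joins C6 to C1. C6 carries one hydrogen and an oxygen, and that oxygen leads on to an isopropyl group. C1 carries two methyl groups and no hydrogen. The two ends of the double bond therefore differ as drawn: a hydrogen and an oxygen substituent on C6, two carbon substituents on C1.

Now pair the ends as the drawing pairs them. C5, the carbon end of the chain, is bonded to C6, the carbon with the oxygen. S4, the sulfur end, is bonded to C1, the carbon with the two methyl groups. Nothing leaves: every atom of both molecules is found in the product.

What is new in the product is a five-membered ring of S4, C1, C6, C5 and N7, and it carries no formal charge. C6 is now a stereocentre, bearing its hydrogen and the isopropoxy oxygen, and C1 is a ring carbon bearing both methyl groups.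

In this class two molecules meet at the saddle point; level, geometries and harmonic frequencies: B3LYP-D3(BJ)/def2-SVP; ideal gases, 298.15 K, 1 atm each; barriers count from the separated molecules.

Added here are the changes in zero-point energy and thermal enthalpy and the entropy term, which is minus the temperature times the change in entropy.

A correction of +11.6 kcal/mol leads from 9.7 kcal/mol in electronic energy to 21.3 kcal/mol in free energy.

Two molecules become one unit at the saddle point, so free motion turns into vibration: the entropy term alone comes to +11.3 kcal/mol.

In the 491 reactions counted for this class the median correction is +13.3 kcal/mol, four in five from +12.2 kcal/mol to +14.8 kcal/mol; here it lies under that range.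

A margin of 1.5 kcal/mol around the electronic barrier plus 13.3 kcal/mol took in at least four in five of these reactions: keep it for a further reaction.

Here: 9.7 kcal/mol plus 13.3 kcal/mol makes 23.0 kcal/mol, against 21.3 kcal/mol computed: 1.7 kcal/mol apart, outside the margin.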